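Bonds to be made and bonds to be broken: the named atoms of this reaction name them, `N[C:1](O)=[CH2:5].O=[CH2:7]>>N[CH:1](O)[CH2:5][CH:7]=O`. A class here gathers steps in which the same bonds change; in this step a carbon-carbon bond forms, a carbon-hydrogen bond forms, a carbon-hydrogen bond breaks and a carbon-carbon double bond becomes a single bond; its fellow members are steps that start from two molecules, from a public data set, recomputed here. The sorting looks at the changing bonds and at which of them share an atom, at nothing beyond in the molecules; the members hold up to 10 non-hydrogen atoms.

C1-H7 and C5-C7 form, C7-H7 breaks, and C1-C5 drops to a single bond. One molecule, `[CH2:5]=[C:1](N)O`, is an enol of two carbons. Its C1 carries an amino group and a hydroxyl group, and its double bond runs to C5, a methylene end with two hydrogens. The other molecule, `[CH2:7]=O`, is formaldehyde. Its carbon, C7, has a double bond to oxygen and two hydrogens, and H7 is one of those two. The hydrogen and the carbon of this molecule part from each other and go to opposite ends of the double bond: H7 to the end with the amino and hydroxyl groups, C7 to the methylene end. At the saddle point C1, C5, C7 and H7 form a ring of four atoms. Two molecules enter the step and one leaves it, with no formal charge on any of them. What is new in the product is a chain of three carbons: C1 now bears the former H7 beside its amino and hydroxyl groups, and C5 links it to C7, now an aldehyde carbon with one hydrogen left.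

Measured from the separated molecules, the two barriers share one level, B3LYP-D3(BJ)/def2-SVP, which also gave geometries and harmonic frequencies; each gas counts as ideal, 1 atm, 298.15 K; in this class two molecules meet at the saddle point. The Gibbs free energy of activation is the electronic barrier plus the changes in zero-point energy and thermal enthalpy, plus the entropy term, which is minus the temperature times the change in entropy. This step has an electronic barrier of 35.0 kcal/mol; in free energy it stands at 47.0 kcal/mol: a correction of +12.0 kcal/mol. Taken alone the entropy term amounts to +12.5 kcal/mol; joining two freely moving molecules into one unit at the saddle point trades translation and rotation for vibration. 72 steps counted for the class: a median correction of +12.5 kcal/mol, four in five between +10.0 kcal/mol and +14.5 kcal/mol; this step's correction lies inside that range. A margin of 2.5 kcal/mol around the electronic barrier plus 12.5 kcal/mol took in at least four in five of these steps: keep it for a further step. Applied here the rule yields 47.5 kcal/mol, the calculation 47.0 kcal/mol; that leaves 0.5 kcal/mol, which is inside the margin.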